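Start with the groups on the reacting atoms, as drawn: `CC(C)[C:5](=O)[O:7]/[C:1](C)=[CH:8]\[C:2](C(F)(F)F)=[O:4]>>CC(C)[C:5](=O)[O:4]/[C:2](C(F)(F)F)=[CH:8]\[C:1](C)=[O:7]`. As drawn, from left to right, this step is a 1,5-shift of an acyl group between the two oxygens of an enol ester of a 1,3-dicarbonyl compound.

What do you find at the two ends of the chain? C1 carries a methyl group and C2 carries a trifluoromethyl group, and between them stands C8, a carbon with one hydrogen. In the reactant, C1 is the enol carbon: it is doubly bonded to C8 and singly bonded to O7. O7 links C1 to C5, the carbonyl carbon of the ester, and C5 carries an isopropyl group and its own doubly bonded oxygen. And C2? It is a ketone carbon, doubly bonded to O4, and O4 has no other partner. So the two oxygens O7 and O4 stand at opposite ends of the same chain, one bearing the acyl group and one bare.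

Which bonds have to change? At C5 there are two: O4-C5 forms and O7-C5 breaks. C5 itself keeps its isopropyl group and its doubly bonded oxygen. Along the chain there are four more: C2-C8 rises to a double bond, C1-O7 rises to a double bond, O4-C2 drops to a single bond, and C8-C1 drops to a single bond. Does anything happen to the methyl or the trifluoromethyl group? No: each stays on its carbon, and C8 keeps its hydrogen.

What is new in the product? O4 now bears the acyl group, C2 is the enol carbon, and C1 is a ketone carbon with O7 as its bare oxygen.

The geometries come from B3LYP-D3(BJ)/def2-SVP; the barriers, electronic energies in the gas phase, count from the reactant at its lowest located minimum. This step's barrier reads 16.9 kcal/mol at M06-2X/def2-TZVP and 14.7 kcal/mol at ωB97M-V/def2-TZVP, a move by -2.2 kcal/mol. In its class, 160 steps computed alike, the same change comes to -2.1 kcal/mol in the median and to between -2.6 kcal/mol and -1.7 kcal/mol in eight of ten: this step lies inside that span. A next step of this class computed alike: its barrier at M06-2X/def2-TZVP plus the class's median, give or take 0.5 kcal/mol, is what to expect at ωB97M-V/def2-TZVP: it held in eight of ten or more of these steps. Tried on this step: 14.8 kcal/mol expected, 14.7 kcal/mol found at ωB97M-V/def2-TZVP: off by 0.1 kcal/mol, inside the allowance.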